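What can be read off the drawing before any number is asked for? The reactant is `[H]/N=C(/C)[C@H](O)CN`, with labels `[H]/N=[C:9](/C)[C@H:7](O)[CH2:5][NH2:6]`. C9 is the imine carbon; it bears a methyl group and a double bond to an imine nitrogen. Its neighbour C7 carries a hydroxyl group and a hydrogen. C5 is a methylene carbon, and on it sits the amino nitrogen N6. The products are `C=CO` and `[H]/N=C(/C)N`.

Which bonds have to change? In the products N6 is bonded to C9, so C9-N6 forms. C7-C9 breaks and C5-N6 breaks. C7-C5, drawn single in the reactant, rises to a double bond in the enol. The four reacting atoms N6, C5, C7 and C9 make a ring of four at the transition state, and no hydrogen changes its place.

What would one expect from that alone? The forecaster reasoned that two single bonds exchanged across so small a ring would find no favourable orbital overlap, and it expected a high barrier for that reason. The forecaster pictured C9 as electrophilic and the lone pair on N6 as the nucleophile, so it expected addition of N6 to C9 to shape the transition state. The forming bond should therefore be the more developed one, the forecaster thought, while the bond from C5 to N6 should be stretched but not gone. The forecaster judged that the hydroxyl group on C7 and the newly made amidine would make the products comfortable, but that neither could bring the barrier down much.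

How long are the three bonds at the saddle point? The calculation gives C9-N6 at 1.55 Å and C7-C9 at 1.86 Å and C5-N6 at 1.95 Å at the transition state. On the forming bond: the forecast of 1.75 Å for C9-N6 is 0.20 Å longer than the calculated value. On the breaking bond to nitrogen: the forecast of 2.05 Å for C5-N6 is 0.10 Å longer than the calculated value and counts as a hit.

A length alone does not say how far a bond has changed, and for that a definition has to be known: the charges are IAO charges and the bond orders are of Wiberg's kind, in the IAO basis, at B3LYP-D3(BJ)/def2-SVP on the data set's geometries. With it, the calculation finds that C9-N6 has made 73% of its change in bond order at the transition state, that C7-C9 has made 45% of its change in bond order, and that C5-N6 has made 54% of its change in bond order. For the new bond and the carbon-carbon bond the calculation is definite: C9-N6 is further along than C7-C9 at the transition state. For the two bonds to nitrogen: the blind forecast that C9-N6 would be further along than C5-N6 at the transition state has the numbers leaning in its favour: they put C9-N6 ahead, though not by enough on every measure for a firm call. What of the two breaking bonds themselves? There the bond order of C7-C9 at the transition state, 0.53, and that of C5-N6, 0.48, are about the same. The bond that becomes the enol double bond shows a bond order of 1.23 for C7-C5 at the transition state. Where does the nitrogen stand in charge while it is held between two carbons? The calculation gives N6 with a charge of -0.42 e and C9 with a charge of 0.25 e. Which side does the saddle point look like? On average over the bonds, on average the three forming and breaking bonds stand at 57% of their change in bond order, and the saddle point is central.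

Only now the energies, and a sceptic wants the convention and the origin of the numbers before any of them: unless something else is named, an energy here is an electronic energy at B3LYP-D3/TZVP in the gas phase, and a barrier is counted from the reactant as the data set optimised it on its own. The saddle point and the energies, at B3LYP-D3/TZVP, come from the RGD1 data set, which assigned the saddle point to this reaction with a trained classifier and reports no path followed from it at a DFT level; ours, on the data set's geometries, are the bond orders and charges, at B3LYP-D3(BJ)/def2-SVP.

How high is the climb? The calculation gives a barrier in electronic energy at B3LYP-D3/TZVP in the gas phase (above the reactant as the data set optimised it on its own) that comes to 70.7 kcal/mol. On that height: the blind forecast of 50.0 kcal/mol for the barrier in electronic energy at B3LYP-D3/TZVP in the gas phase (above the reactant as the data set optimised it on its own) lies 20.7 kcal/mol under the calculated value. How do the two sides compare? The calculation gives a 10.3 kcal/mol reaction energy in electronic energy at B3LYP-D3/TZVP in the gas phase (between the molecules of the two sides, each as the data set optimised it on its own). For the way back, the calculation gives a reverse barrier of 60.4 kcal/mol in electronic energy at B3LYP-D3/TZVP in the gas phase (above the separate products, each as the data set optimised it on its own).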